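`C1CC1[N+:7](=[CH2:4])[O-:8].C[C:6](C)=[CH:2]OC(F)(F)F`

Start with the ring of five reacting atoms at the saddle point, C4, N7, O8, C2 and C6, and see it in the reaction as drawn: `C1CC1[N+:7](=[CH2:4])[O-:8].C[C:6](C)=[CH:2]OC(F)(F)F>>C[C:6]1(C)[CH2:4][N:7](C2CC2)[O:8][C@@H:2]1OC(F)(F)F`.

What can you read off these structures? On the left, C4 is a methylene end double-bonded to N7, and N7 also carries O8 and a cyclopropyl group. In the partner, C6 bears two methyl groups and is double-bonded to C2, and C2 carries the trifluoromethoxy group. What has to change? Two bonds form, C4-C6 and O8-C2, while C4-N7 drops to a single bond and C6-C2 drops to a single bond. As drawn, from left to right, this step is a 1,3-dipolar cycloaddition of a nitrone to an alkene. The transition state is endo, with the trifluoromethoxy group as the reference group on the alkene.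

Where was this geometry found? The saddle point and the minima on both sides were optimised at B3LYP-D3(BJ)/def2-SVP, and every other level you meet today is a single point on those geometries. So three questions stand open. What does going to another level do to the barrier of this one saddle point? How high is the barrier at each level? And what becomes of the reaction energy? Unless the sentence names something else, read every energy as electronic energy at B3LYP-D3(BJ)/def2-SVP in the gas phase and every barrier as measured from the separated molecules.

Take the dispersion term to begin with: at B3LYP-D3(BJ)/def2-SVP, in electronic energy, the D3(BJ) dispersion term lowers the barrier, counted from the separated molecules, by 10.1 kcal/mol. What happens at the next level on your list? Set against B3LYP-D3(BJ)/def2-SVP, PBE0-D3(BJ)/def2-SVP//B3LYP-D3(BJ)/def2-SVP moves the barrier, counted from the separated molecules, by 0.8 kcal/mol: the two values count as about the same; both barriers are in electronic energy in the gas phase. Here the basis set changes: set against B3LYP-D3(BJ)/def2-SVP, PBE0-D3(BJ)/def2-TZVP//B3LYP-D3(BJ)/def2-SVP raises the barrier, counted from the separated molecules, by 5.0 kcal/mol; both barriers are in electronic energy in the gas phase. Turn now to the remaining two levels, each with the same basis set. In the calculation, set against B3LYP-D3(BJ)/def2-SVP, ωB97M-V/def2-TZVP//B3LYP-D3(BJ)/def2-SVP raises the barrier, counted from the separated molecules, by 6.4 kcal/mol; both barriers are in electronic energy in the gas phase. And the other one? Set against B3LYP-D3(BJ)/def2-SVP, ωB97X-D/def2-TZVP//B3LYP-D3(BJ)/def2-SVP raises the barrier, counted from the separated molecules, by 8.3 kcal/mol; both barriers are in electronic energy in the gas phase.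

With the shifts in hand, how high is the barrier itself? Across the levels you have just walked through, with the saddle point and the minima on both sides kept as optimised at B3LYP-D3(BJ)/def2-SVP, the barrier in electronic energy above the separated molecules in the gas phase comes to 11.4 kcal/mol at B3LYP-D3(BJ)/def2-SVP, 21.5 kcal/mol at B3LYP/def2-SVP, 10.6 kcal/mol at PBE0-D3(BJ)/def2-SVP, 16.4 kcal/mol at PBE0-D3(BJ)/def2-TZVP, 17.8 kcal/mol at ωB97M-V/def2-TZVP and 19.7 kcal/mol at ωB97X-D/def2-TZVP.

Now the two ends of the path, in the same order of levels. The calculation starts the series with a -36.0 kcal/mol reaction energy at B3LYP-D3(BJ)/def2-SVP in the gas phase, in electronic energy, between the separate, relaxed molecules of the two sides. Next in line comes a -28.1 kcal/mol reaction energy at B3LYP/def2-SVP//B3LYP-D3(BJ)/def2-SVP in the gas phase, in electronic energy, between the separate, relaxed molecules of the two sides. Then you read a -42.8 kcal/mol reaction energy at PBE0-D3(BJ)/def2-SVP//B3LYP-D3(BJ)/def2-SVP in the gas phase, in electronic energy, between the separate, relaxed molecules of the two sides. After it stands a -37.0 kcal/mol reaction energy at PBE0-D3(BJ)/def2-TZVP//B3LYP-D3(BJ)/def2-SVP in the gas phase, in electronic energy, between the separate, relaxed molecules of the two sides. The series goes on with a -40.7 kcal/mol reaction energy at ωB97M-V/def2-TZVP//B3LYP-D3(BJ)/def2-SVP in the gas phase, in electronic energy, between the separate, relaxed molecules of the two sides. And it closes with a -36.2 kcal/mol reaction energy at ωB97X-D/def2-TZVP//B3LYP-D3(BJ)/def2-SVP in the gas phase, in electronic energy, between the separate, relaxed molecules of the two sides.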